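Which bonds have to be made and broken in `N#Cc1cccc([C:9]2=[C:3](C(F)(F)F)[CH2:4][N:5]=[N:7][CH2:8]2)c1>>N#Cc1cccc([C:9]([C:3](C(F)(F)F)=[CH2:4])=[CH2:8])c1.[N:5]#[N:7]`? C4-N5 breaks and C8-N7 breaks, and these are the two bonds lost outright. No pair of atoms that stands apart in the reactant ends up joined, so the list of new connections is empty. The other changes lie between atoms that are already neighbours: C4-C3 rises to a double bond, C9-C8 rises to a double bond, C3-C9 drops to a single bond, and N7-N5 rises to a triple bond.

What does the reactant hold? It is a six-membered ring of four carbons and two nitrogens, running C3, C4, N5, N7, C8, C9 and back to C3. Its two double bonds are C3-C9 and N5-N7, which share no atom and are linked by the methylene carbons C4 and C8, one on each side. C3 bears the trifluoromethyl group. C9 bears a phenyl ring whose cyano group stands meta to the point of attachment.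

Do the lines of the drawing balance? C3-C9 gives up one line, and C4-N5 and C8-N7 give up one each, which makes three lost. C4-C3, C9-C8 and N7-N5 take up one each, which makes three gained. Each methylene carbon keeps its two hydrogens, and no hydrogen moves.

What comes out? Two molecules leave this step. N5 and N7 depart as molecular nitrogen. The four carbons C8, C9, C3 and C4 remain as an open chain with a methylene end at each terminus, double bonds at C9-C8 and C4-C3, and C3-C9 as the single bond between them. The trifluoromethyl group and the cyanophenyl group stay on the two inner carbons, and the ring is gone.

All six bond changes belong to this one step, with a single saddle point between the ring and the two products.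

Energies are electronic, at B3LYP-D3(BJ)/def2-SVP; the barrier is counted from the minimum at the reactant end of the path; each number in a solvent rests on single points at the gas-phase geometries and is set against the gas phase; 0.5 kcal/mol or less counts as about the same.

The calculation finds for this step a barrier of 10.3 kcal/mol in the gas phase.

Acetonitrile raises the barrier by 1.9 kcal/mol in the conductor-like model and raises it by 2.8 kcal/mol in SMD.

Toluene raises the barrier by 1.0 kcal/mol in the conductor-like model and raises it by 1.6 kcal/mol in SMD.

Of the two solvents in the conductor-like model, acetonitrile gives the higher barrier, by 0.9 kcal/mol.

Charges are IAO charges.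

The labelled atoms are the reactant's ring atoms C3, C4, N5, N7, C8 and C9, where C4-N5 and C8-N7 break, C4-C3 and C9-C8 rise to double bonds, N7-N5 rises to a triple bond and C3-C9 drops to a single bond.

At the transition state the labelled atoms bear about as much charge, signs aside, as at the reactant end of the path.

In every 100 steps computed alike whose labelled atoms bear about as much charge, signs aside, at the transition state, acetonitrile in the conductor-like model lowers the barrier in 46, raises it in 18 and leaves it about the same in 36: this step belongs to the 18 with the higher barrier; in SMD acetonitrile raises this step's barrier.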